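`N#C/[CH:1]=[CH:9]/[CH:7]=[CH2:6].C1CC1[CH:4]=[O:5]>>N#C[C@@H:1]1[CH:9]=[CH:7][CH2:6][O:5][C@@H:4]1C1CC1`

`[CH2:1]=[CH:9][CH:7]=[CH2:6].C1CC1[CH:4]=[O:5]>>C1CC1[C@@H:4]1[CH2:1][CH:9]=[CH:7][CH2:6][O:5]1`

Each of the two reactions drawn here, read from left to right, is a hetero-Diels-Alder reaction of a diene with a heterodienophile.

The cyano member and the hydrogen member have the same heterodienophile: an aldehyde whose carbonyl carbon C4 bears a cyclopropyl group and is double-bonded to the oxygen O5. Each diene is a chain of four carbons with two double bonds, C1-C9 and C7-C6, joined by the single bond C9-C7. In each reaction two bonds form, C1-C4 and C6-O5. The drawing shows no bond breaking outright. C4-O5 drops to a single bond, C1-C9 and C7-C6 each drop to a single bond, and C9-C7 rises to a double bond. The one group changed is the group on C1: the cyano member carries a cyano group there, the hydrogen member a hydrogen atom. C1 gains a bond in the reaction, C1-C4, and the changed group therefore sits directly on a reacting atom. C6 is a methylene end in both dienes. Each product is a ring of six atoms, C1, C9, C7, C6, O5 and C4, with one oxygen, with C9-C7 as its double bond and with the cyclopropyl group on C4. The product of the cyano member also bears the cyano group on C1, the ring neighbour of C4.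

The kind of energy and the level stay the same throughout: electronic energy, at B3LYP-D3(BJ)/def2-SVP; either member's barrier starts from the separated molecules; no structure is optimised anew in the solvent model: the geometries are the gas-phase ones; at 1.0 kcal/mol or less a gap counts as too close to call. For the cyano member the barrier in the gas phase is 23.1 kcal/mol, for the hydrogen member it is 24.4 kcal/mol; the cyano member's is the lower by 1.3 kcal/mol. In a conductor-like polarizable continuum model of acetonitrile the calculation gives 24.9 kcal/mol for the cyano member and 25.4 kcal/mol for the hydrogen member; at 0.5 kcal/mol apart the two are too close to call. With the change of medium the cyano member's barrier moves by +1.8 kcal/mol and the hydrogen member's by +1.0 kcal/mol; the gap, the hydrogen member's barrier less the cyano member's, goes from +1.3 kcal/mol to +0.5 kcal/mol: a move of 0.8 kcal/mol. For the 501 pairs counted in this class, which 513 reactions make up, a barrier's move has a median size of 0.9 kcal/mol, a gap's move one of 0.6 kcal/mol, and eight of ten gaps move by no more than 1.3 kcal/mol; among the 350 pairs with a called gap in the gas phase the order is the same in the conductor-like model of acetonitrile for 322, the other way round for none and too close to call for 28; this pair is one of those counted. Should a further pair of this class come up, the estimate of the gap in the conductor-like model of acetonitrile is the gap in the gas phase, to within 1.3 kcal/mol in eight cases of ten; against a gap's 0.6 kcal/mol, a barrier's own median move is 0.9 kcal/mol: more, but not twice as much; these numbers are on the change of medium alone, not on how true the continuum model is. For this pair the gap's move is 0.8 kcal/mol: within the 1.3 kcal/mol of eight in ten; and the order that is called in the gas phase cannot be called in the conductor-like model of acetonitrile.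

How often such an estimate holds was counted on some computed cases of the class; for further cases it may hold less often.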